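Notes for later, starting from what is drawn: `CC(=O)c1ccc([C:3]([O:7][CH2:5][C:4]#[CH:2])=[CH2:8])cc1>>CC(=O)c1ccc([C:3](=[O:7])[CH2:8][CH:2]=[C:4]=[CH2:5])cc1`. C3 carries a benzene ring directly, and that ring has an acetyl group para to C3; the acetyl group holds none of the labelled atoms. As drawn, from left to right, this step is a propargyl Claisen-type [3,3]-sigmatropic rearrangement to an allene.

The reactant `[CH:2]#[C:4][CH2:5][O:7][C:3](=[CH2:8])c1ccc(C(C)=O)cc1` is an enol ether. C3 bears three things: the aryl ring, O7, and a double bond to the terminal methylene carbon C8. O7 links C3 to C5, a methylene carbon, and C5 bears the alkyne carbon C4. C4 is triple-bonded to C2, the terminal alkyne carbon, which bears one hydrogen. Read along the chain, the labelled atoms run C8, C3, O7, C5, C4, C2, and the two ends of that chain, C8 and C2, share no bond in the reactant. At the saddle point these six reacting atoms form a ring of six atoms.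

One bond forms: C8-C2, joining the two ends of the chain. One bond breaks: O7-C5, and the ether link is lost. The other four bonds change order only. C3-O7 rises to a double bond, and C8-C3 drops to a single bond. C5-C4 rises to a double bond, and C4-C2 goes from triple to double.

What is new in the product `[CH2:5]=[C:4]=[CH:2][CH2:8][C:3](=[O:7])c1ccc(C(C)=O)cc1` is a ketone carbonyl at C3, on the aryl ring, and a terminal allene, with C5 as its methylene end and C2 bearing one hydrogen. C8 is now a methylene carbon linking C3 to C2. The para acetyl group stands as drawn on both sides, and the product holds two ketone groups on the one ring.

Both barriers count from the reactant at its lowest located minimum, at B3LYP-D3(BJ)/def2-SVP in the gas phase, with geometries and harmonic frequencies of that level; in this class one molecule passes through the saddle point. Zero-point energy is what a molecule's vibrations keep at absolute zero; a barrier takes in its change from starting point to saddle point. In electronic energy 24.3 kcal/mol, with zero-point energy 23.1 kcal/mol: this reaction's correction comes to -1.2 kcal/mol. In the 177 reactions counted for this class the median correction is -1.8 kcal/mol, four in five from -2.0 kcal/mol to -1.1 kcal/mol. For a further reaction of the class: its electronic barrier less 1.8 kcal/mol, margin 0.7 kcal/mol: enough in at least four of five counted reactions. What the median correction gives here, 22.5 kcal/mol, misses the computed 23.1 kcal/mol by 0.6 kcal/mol: inside the margin.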